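`CC(=O)c1ccc[n:3][c:7]1[N:4]=[N+:5]=[N-:1]`

The question asks how high the barrier of this step is, and how that number depends on the level of theory that delivers it. In the reactant an azide group sits on C7, attached through N4, and the chain runs on through N5 to the terminal N1. C7 is bonded to the ring nitrogen N3, and the acetyl group sits on the ring carbon at the other side of C7. The reaction as drawn is `CC(=O)c1ccc[n:3][c:7]1[N:4]=[N+:5]=[N-:1]>>CC(=O)c1ccc[n:3]2[c:7]1[n:4][n:5][n:1]2`. The step drawn here, read from left to right, is an azide-tetrazole ring closure. Reading the two sides, N3-N1 forms and closes a new ring onto the existing one.

From the structures alone, the closure should cost mainly the bending of the azide and its rotation toward N3. The forecaster reasoned that the acetyl group would take electron density from the ring and weaken N3 as a nucleophile. It expected a barrier raised by that group, because the ring would resist positive character at N3. The forecaster also argued that the acetyl group would favour the open azide. It judged that the stabilisation of the fused ring would roughly balance the lost azide conjugation and the unfavourable charge distribution.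

The height of the barrier comes next. For what follows, energies are given in electronic energy at ωB97M-V/def2-TZVP//B3LYP-D3(BJ)/def2-SVP in the gas phase, unless something else is named, and a barrier is counted from the reactant at its lowest located minimum. The calculation gives a barrier in electronic energy above the reactant at its lowest located minimum at ωB97M-V/def2-TZVP//B3LYP-D3(BJ)/def2-SVP in the gas phase that comes to 18.9 kcal/mol. On the height of the barrier, the blind forecast of 26.0 kcal/mol for the barrier in electronic energy above the reactant at its lowest located minimum at ωB97M-V/def2-TZVP//B3LYP-D3(BJ)/def2-SVP in the gas phase lies 7.1 kcal/mol over the calculated value.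

A second matter is what the number does when only the level changes. Keeping the structures of the saddle point and of the minima on both sides as B3LYP-D3(BJ)/def2-SVP gave them, the barrier in electronic energy above the reactant at its lowest located minimum in the gas phase is 19.0 kcal/mol at B3LYP-D3(BJ)/def2-SVP, 17.1 kcal/mol at B3LYP/6-31G(d), 19.4 kcal/mol at PBE0-D3(BJ)/def2-SVP and 18.9 kcal/mol at ωB97M-V/def2-TZVP. Read as a shift, set against B3LYP-D3(BJ)/def2-SVP, B3LYP/6-31G(d)//B3LYP-D3(BJ)/def2-SVP lowers the barrier, counted from the reactant at its lowest located minimum, by 1.9 kcal/mol, both in electronic energy in the gas phase. In the next comparison, set against B3LYP-D3(BJ)/def2-SVP, PBE0-D3(BJ)/def2-SVP//B3LYP-D3(BJ)/def2-SVP moves the barrier, counted from the reactant at its lowest located minimum, by 0.4 kcal/mol, which counts as about the same, both in electronic energy in the gas phase.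

That leaves the place where the step leads. The closure ends with a reaction energy in electronic energy between the minima at the two ends of the path at ωB97M-V/def2-TZVP//B3LYP-D3(BJ)/def2-SVP in the gas phase that comes to -6.6 kcal/mol. The path also shows a reaction energy in electronic energy between the minima at the two ends of the path at B3LYP-D3(BJ)/def2-SVP in the gas phase that comes to -0.8 kcal/mol. The two sides have a reaction energy in electronic energy between the separate, relaxed molecules of the two sides at ωB97M-V/def2-TZVP//B3LYP-D3(BJ)/def2-SVP in the gas phase that comes to -6.5 kcal/mol. The blind forecast of -2.0 kcal/mol for the reaction energy in electronic energy between the separate, relaxed molecules of the two sides at ωB97M-V/def2-TZVP//B3LYP-D3(BJ)/def2-SVP in the gas phase lies 4.5 kcal/mol over the calculated value.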